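`C[C:9](=O)[O:1]/[CH:2]=[C:4](/F)[C:8](C)=[O:7]>>C[C:9](=O)[O:7]/[C:8](C)=[C:4](/F)[CH:2]=[O:1]`

`C[C:9](=O)[O:1]/[CH:2]=[C:4](/CC#N)[C:8](C)=[O:7]>>C[C:9](=O)[O:7]/[C:8](C)=[C:4](/CC#N)[CH:2]=[O:1]`

Taken from left to right as drawn, the one reaction is a 1,5-shift of an acyl group between the two oxygens of an enol ester of a 1,3-dicarbonyl compound and so is the other.

The one change from member to member: the group on C4, a fluorine atom in the fluoro member, a cyanomethyl group in the cyanomethyl member. The rest of the drawing goes for both. Left-hand side: an enol ester, with the acetyl group on O1, O1 on C2, and a ketone at C8 with O7 as its carbonyl oxygen. Right-hand side: the acetyl group on O7, O7 on C8, and an aldehyde at C2 with O1 as its carbonyl oxygen. Bonds to keep straight: O7-C9 is the new bond, and O1-C9 is lost. C2-O1 rises to a double bond, and so does C8-C4. O7-C8 drops to a single bond, and so does C4-C2. Now where the group sits, which is the same place on both sides. In the fluoro member the fluorine is directly on C4, an atom whose bonds to C2 and C8 both change. In the cyanomethyl member the methylene carbon is on C4, and the cyano group hangs on that methylene carbon, one atom removed from C4. C4 itself stands two bonds from O1 and two bonds from O7.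

Reaction energies are ranked with their signs, the more negative being the lower, and not ranked at 1.0 kcal/mol or less apart; the structures of reactants and products were optimised once, at B3LYP-D3(BJ)/def2-SVP, and their harmonic frequencies come from that level too; the four reaction energies are computed at B3LYP-D3(BJ)/def2-SVP for the gas phase; a reaction energy is, for both members, the difference between the reactant and the product, each at its lowest located minimum, left-hand side subtracted from right-hand side; a molecule's zero-point-corrected energy takes in, beside the electronic energy, the energy that its harmonic vibrations keep at absolute zero.

The reaction energies in electronic energy are 1.3 kcal/mol (the fluoro member) and 3.8 kcal/mol (the cyanomethyl member); the difference comes to 2.5 kcal/mol, and the lower value belongs to the fluoro member.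

Taken in the zero-point-corrected energy, the reaction energy is 1.1 kcal/mol in the fluoro member's case and 3.5 kcal/mol in the cyanomethyl member's: a difference of 2.4 kcal/mol, and the fluoro member lies lower.

On paper, the cyanomethyl member's reaction forwards and the fluoro member's backwards add up to an exchange, whose energy is the cyanomethyl member's reaction energy less the fluoro member's.

Between electronic energy and the zero-point-corrected energy the shifts in reaction energy are -0.2 kcal/mol for the fluoro member, -0.3 kcal/mol for the cyanomethyl member; the difference was +2.5 kcal/mol and becomes +2.4 kcal/mol: a change of 0.1 kcal/mol.

For 294 pairs from 224 reactions of the class, the median shift of a reaction energy is 0.3 kcal/mol in size, the median change of a difference 0.1 kcal/mol; eight in ten differences change by 0.3 kcal/mol or less; of 76 pairs with a lower member in electronic energy, that member is still the lower in the zero-point-corrected energy in 69, the other one in none, and the call is too close in 7; this pair was itself counted.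

On a further pair from this class, the difference in the zero-point-corrected energy can be put equal to the one in electronic energy, a rule that is off by 0.3 kcal/mol or less eight times out of ten; the lower member stays the lower in 69 of 76 pairs that can be ranked; the 0.1 kcal/mol of a difference compares with 0.3 kcal/mol for a reaction energy on its own: at least double; whether the harmonic treatment is right in itself, these counts do not say.

This pair's own difference changes by 0.1 kcal/mol between the two settings, within the rule's 0.3 kcal/mol; in electronic energy as in the zero-point-corrected energy, the lower reaction energy belongs to the fluoro member.

How often such an estimate holds was counted on some computed cases of the class; for further cases it may hold less often.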